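`COC(=O)C[C:8](=[O:6])[CH:9]=[C:10]=[O:4].C[C:7](C(F)(F)F)=[O:3]>>COC(=O)C[C:8]1=[CH:9][C:10](=[O:4])[O:3][C@@:7](C)(C(F)(F)F)[O:6]1`

`Clc1ccc([C:8]([CH:9]=[C:10]=[O:4])=[O:6])cc1.C[C:7](C(F)(F)F)=[O:3]>>C[C@@:7]1(C(F)(F)F)[O:6][C:8](c2ccc(Cl)cc2)=[CH:9][C:10](=[O:4])[O:3]1`

The two reactions shown share their class: either one, taken from left to right as drawn, is a [4+2] cycloaddition of an alpha-oxoketene with a carbonyl compound to a 1,3-dioxin-4-one.

Both left-hand sides hold the same ketone partner, in which C7 is doubly bonded to O3 and bears a methyl group and a trifluoromethyl group. Both also hold the same alpha-oxoketene chain: C8 is doubly bonded to O6 and singly bonded to C9, and C9 is doubly bonded to C10, which is doubly bonded to O4. Each right-hand side is one molecule with a six-membered ring. In both reactions, O6-C7 forms as a new bond, and C10-O3 forms as a new bond. C8-C9 rises to a double bond. O6-C8 drops to a single bond, C9-C10 drops to a single bond, and C7-O3 drops to a single bond. The one group that is changed stands on C8. In the (methoxycarbonyl)methyl member, a methylene carbon is bonded to C8 and carries the methyl ester group. In the 4-chlorophenyl member, a carbon of the benzene ring is bonded to C8, and the chlorine stands para to that bond. On the left-hand side, C8 bears this group next to its double bond to O6. On the right-hand side, C8 is a ring atom bearing the same group, with O6 and C9 as its ring neighbours. On each side, then, the group stands directly on an atom whose bonds change.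

Two reaction energies within 1.0 kcal/mol of each other are too close to call; otherwise the more negative one is named as the lower; the reaction energies compared are electronic ones, for the gas phase; both reaction energies are defined alike: the difference between the separate, relaxed molecules of the two sides, with the left-hand side subtracted; the same structures, those optimised at B3LYP-D3(BJ)/def2-SVP, are used at both levels.

The (methoxycarbonyl)methyl member's reaction energy at B3LYP-D3(BJ)/def2-SVP amounts to -31.8 kcal/mol, the 4-chlorophenyl member's to -33.3 kcal/mol; the two differ by 1.5 kcal/mol, with the 4-chlorophenyl member the lower.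

At B3LYP-D3(BJ)/def2-TZVP, -23.3 kcal/mol is computed as the reaction energy of the (methoxycarbonyl)methyl member, -24.1 kcal/mol as that of the 4-chlorophenyl member; neither is named as the lower, since 0.8 kcal/mol is too close to call.

Subtracting the (methoxycarbonyl)methyl member's reaction energy from the 4-chlorophenyl member's gives the energy of a formal exchange: the 4-chlorophenyl member's reaction forwards, the (methoxycarbonyl)methyl member's backwards.

Putting B3LYP-D3(BJ)/def2-TZVP in place of B3LYP-D3(BJ)/def2-SVP shifts the (methoxycarbonyl)methyl member's reaction energy by +8.5 kcal/mol and the 4-chlorophenyl member's by +9.2 kcal/mol: the difference goes from -1.5 kcal/mol to -0.8 kcal/mol, a change of 0.7 kcal/mol.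

For 828 counted pairs from 470 reactions of the class, one reaction energy shifts by 7.5 kcal/mol and a pair's difference by 0.5 kcal/mol (median sizes); in eight pairs out of ten the difference changes by 1.0 kcal/mol at most; 555 pairs can be ranked at B3LYP-D3(BJ)/def2-SVP, and at B3LYP-D3(BJ)/def2-TZVP the ranking is unchanged in 506, reversed in none and lost, as too close, in 49; this pair was itself counted for the class.

If a pair is a new one of this class, the difference at B3LYP-D3(BJ)/def2-SVP is kept as the estimate at B3LYP-D3(BJ)/def2-TZVP, with 1.0 kcal/mol either way covering eight cases out of ten; the lower member stays the lower in 506 of 555 pairs that can be ranked; one reaction energy alone shifts by 7.5 kcal/mol in the median, at least double the 0.5 kcal/mol of a difference; whether either level is right in itself, these counts do not say.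

This pair: a change of 0.7 kcal/mol in the difference, within the 1.0 kcal/mol that covers eight pairs in ten; at B3LYP-D3(BJ)/def2-SVP the lower reaction energy belongs to the 4-chlorophenyl member; at B3LYP-D3(BJ)/def2-TZVP the call is too close.

How often such an estimate holds was counted on some computed cases of the class; for further cases it may hold less often.

B3LYP-D3(BJ)/def2-TZVP puts the reaction energies too high: on the same geometries ωB97M-V/def2-TZVP gives -30.8 kcal/mol for the (methoxycarbonyl)methyl member and -30.4 kcal/mol for the 4-chlorophenyl member.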